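Exam question: how do the two reactions drawn next compare, from the electronic barrier to the free energy?

The first reaction is `C[C:9]1([OH:1])C(O)[C:12](=[O:6])O[CH2:8]1>>C[C:9](C(O)[C:12]1([OH:6])O[CH2:8]1)=[O:1]`, and the second reaction is `C[N:4]([O:13][CH:11](C)C)[C:14](N)=O>>C[N+:4]([O-:13])([C:14](N)=O)[CH:11](C)C`.

Start with the atoms of the first reaction. Its reactant is a lactone: a five-membered ring of four carbons and one oxygen, with the ester group built into the ring. C12 is the carbonyl carbon of that ester, and O6 is its carbonyl oxygen. C8 is the ring methylene, bonded on one side to the ring oxygen and on the other to C9. C9 carries no hydrogen: it bears the methyl group and the hydroxyl oxygen O1, and in the ring it is bonded to C8 and to an unlabelled carbon. H1 is the hydrogen on O1. The unlabelled ring carbon between C9 and C12 bears the other hydroxyl group and one hydrogen, and its bonds stay as drawn. Hydrogens of the lactone sit on the methyl group, on C8, on the unlabelled ring carbon and on the two hydroxyl oxygens.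

Now the changes. C9-C8 breaks, and the five-membered ring opens there. C8-C12 forms, so C8 passes from C9 to C12. C8 keeps the ring oxygen, and that oxygen keeps C12, so a three-membered ring of two carbons and one oxygen closes: an epoxide. O1-H1 breaks and O6-H1 forms, so H1 passes from O1 to O6. C9-O1 rises to a double bond, and C12-O6 drops to a single bond. At the transition state the reacting atoms C8, C9, O1, H1, O6 and C12 form a ring of six atoms. The product bears a methyl ketone at C9 and an epoxide at C12, and C12 also bears a hydroxyl group made of O6 and the former H1. The ester group is gone.

The second reaction has no ring at either end. In its reactant N4 is a nitrogen with three substituents: a methyl group, the oxygen O13 and the carbonyl carbon C14. C14 belongs to a urea unit: it bears the carbonyl oxygen and an amino group. O13 links N4 to C11, and C11 is the methine carbon of an isopropyl group, with two methyl groups and one hydrogen on it. C11-O13 breaks and C11-N4 forms, so the isopropyl group passes from O13 to N4. O13 ends bonded to N4 alone and bears a formal minus charge. N4 ends with four substituents, the methyl group, O13, C14 and C11, and bears a formal plus charge. The hydrogens of this molecule sit on the three methyl groups, on C11 and on the amino group.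

Read side by side, the drawings have this in common: in each, the product is an isomer of the reactant, and in each a carbon changes its bonding partner. They part in plenty. Two bonds form and two break in the first reaction; one forms and one breaks in the second reaction. The first reaction trades a five-membered ring for a three-membered one. Formal charges appear in the product of the second reaction alone. Among heavy atoms, the first reaction makes and breaks carbon-carbon bonds, while the second reaction exchanges a carbon-oxygen bond for a carbon-nitrogen bond.

With a hydroxyl hydrogen passing between oxygens in one drawing and an isopropyl group passing from oxygen to nitrogen in the other, one or more of the bonds that form or break in the first reaction end at a hydrogen atom, in the second reaction none does; both start from one molecule and end as one; the two are paired because their electronic barriers lie within 5.0 kcal/mol, their heavy atoms within three, they share no molecule and are not of one class.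

Each barrier is counted from the minimum at the reactant end of the path; all stand at ωB97M-V/def2-TZVP on geometries from B3LYP-D3(BJ)/def2-SVP in the gas phase. A frequency calculation at B3LYP-D3(BJ)/def2-SVP gives the zero-point and thermal terms; the temperature is 298.15 K.

From electronic energy to free energy, the first reaction's barrier in kcal/mol reads 78.2 (electronic energy), 74.5 (zero-point energy added), 74.4 (enthalpy), 74.6 (free energy, harmonic, 1 atm), 74.6 (free energy, low modes after Grimme, 1 M).

From electronic energy to free energy, the second reaction's barrier in kcal/mol reads 77.6 (electronic energy), 75.3 (zero-point energy added), 75.2 (enthalpy), 75.6 (free energy, harmonic, 1 atm), 75.7 (free energy, low modes after Grimme, 1 M).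

Moving the standard state from 1 atm to 1 M leaves both free-energy barriers as they are: in each reaction one species goes in and one saddle point comes out. The low modes' treatment after Grimme moves the first reaction's barrier by about -0.1 and the second's by about +0.1 kcal/mol in the last step, apart from the standard state.

The two barriers, within 1.0 kcal/mol of each other in electronic energy, lie 1.1 kcal/mol apart in free energy (low modes after Grimme, 1 M), the second reaction's the higher. Zero-point energy changes the first reaction's barrier less the second's by -1.4, the step to enthalpy by 0.0, the step to free energy by -0.2 and the last step by -0.1 kcal/mol: -1.7 kcal/mol in all, from +0.6 kcal/mol in electronic energy to -1.1 kcal/mol in free energy (low modes after Grimme, 1 M); a plus raises the first reaction's barrier against the second's. No other step moves the gap as far as zero-point energy does; among pairs of this kind (a hydrogen at the changing bonds in one reaction alone; both from one molecule to one) chosen as this one is, computed alike, in which one step leads at all, it is that step in 74 of every 100. With zero-point energy the first reaction's barrier changes by -3.7 and the second reaction's by -2.3 kcal/mol: the lower step is the first reaction's.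

O1-H1 breaks at the hydroxyl group on C9, the ring carbon that also bears the methyl group.

Before anything changes the first reaction has eight bonds to hydrogen as drawn, the second twelve. Above 2,500 cm-1 the first reaction has eight modes in the reactant and seven at the saddle point, the second twelve and twelve; in both the first count equals the number of bonds to hydrogen atoms; O1-H1, the one bond to hydrogen that breaks in the first reaction, stands beside one such mode that is missing at its saddle point; the second reaction has no bond to hydrogen that breaks and keeps every such mode. Of the two zero-point steps the modes above 2,500 cm-1 give -5.2 in the first reaction and 0.0 kcal/mol in the second, the lower in the first reaction; all other modes together give +1.5 in the first and -2.3 kcal/mol in the second. The zero-point step is the lower where a hydrogen is among the atoms whose bonds form or break, as in 79 of 100 pairs of this kind; here every pair of the kind is counted, whichever step leads, and only the two zero-point steps are compared. The modes above 2,500 cm-1 are the stretches of the bonds to hydrogen; in the first reaction the hydrogen whose bond breaks has no such stretch at the saddle point, and that stretch's zero-point energy comes off the barrier; of the gap of 5.2 kcal/mol that the modes above 2,500 cm-1 put between the two zero-point steps, all other modes together close 3.8 kcal/mol again.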